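What does this step do to its atoms, and what can I take from it to the next step of its kind?

Start from the groups at the reacting atoms, as drawn in the reaction `C/[C:1]([N:2]=[N+:3]=[N-:8])=[N:7]\c1ccc(C2CC2)cc1>>C[c:1]1[n:2][n:3][n:8][n:7]1-c1ccc(C2CC2)cc1`. As drawn, from left to right, this step is an azide-tetrazole ring closure.

In the reactant, C1 carries a methyl group, the azide chain through N2, and a double bond to N7. N7 bears a phenyl ring, and that ring has a cyclopropyl group at the position para to the nitrogen. The azide chain runs N2, N3, N8, with a formal plus charge on N3 and a formal minus charge on the end atom N8. The atoms that have to meet are N7 and N8, the two ends of an open chain of five atoms that also holds C1, N2 and N3.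

The product is a tetrazole, an isomer of the reactant with no formal charges. Its ring has four nitrogens and one carbon, with the methyl group on C1 and the aryl group on N7. The drawing has one new bond, N7-N8, and it closes the ring. No bond is gone from the drawing. N7 had two neighbours in the reactant, C1 and a phenyl carbon, and in the product it has three, with N8 as the new one. N8 had one neighbour, N3, and now has two. Written with localised double bonds, N7-C1 and N2-N3 drop to single bonds and C1-N2 rises to a double bond.

The energies are electronic, in the gas phase; by reaction energy is meant the difference between the reactant and the product, each at its lowest located minimum; one set of geometries, optimised at B3LYP-D3(BJ)/def2-SVP, serves both levels. This step's reaction energy is -16.1 kcal/mol at M06-2X/def2-TZVP and -19.0 kcal/mol at ωB97M-V/def2-TZVP; the shift is -2.9 kcal/mol. Over 401 counted steps of this class, the same change of level shifts the reaction energy by -2.4 kcal/mol in the median, by -2.9 kcal/mol to -2.2 kcal/mol in eight of ten; among those counted, this step lies at the lower end of that span. As to a further step of the class, take 2.4 kcal/mol off the value at M06-2X/def2-TZVP, and the result estimates that step's reaction energy at ωB97M-V/def2-TZVP, allowing 0.5 kcal/mol, as far as that span reaches from the median; such a margin covers the move from one level to the other and says nothing of the error left at the second. On this step: -16.1 kcal/mol less 2.4 kcal/mol gives -18.5 kcal/mol, against -19.0 kcal/mol at ωB97M-V/def2-TZVP, a gap of 0.5 kcal/mol, inside the margin.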